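Which bonds have to be made and broken in `[OH+]=[C:8]([CH:3]=[CH2:1])[C:5](c1ccoc1)=[CH2:9]>>O[C:8]1=[C:5](c2ccoc2)[CH2:9][CH2:1][CH+:3]1`, and how high is the barrier of this step?

The step drawn here, read from left to right, is a Nazarov cyclisation.

One bond has to be made: C1-C9 forms, joining the two terminal methylene carbons. No bond breaks outright. Three double bonds are given up: C1-C3 drops to a single bond, C5-C9 drops to a single bond, and so does the bond from C8 to oxygen.

Now look at what carries these bonds. The reactant is a cation, a protonated ketone with the positive formal charge on oxygen. Its carbonyl carbon C8 holds that oxygen, which bears one hydrogen, and two alkenyl arms. One arm is a vinyl group: C3 bears one hydrogen and is doubly bonded to the methylene carbon C1. In the other arm, C5 is doubly bonded to the methylene carbon C9 and bears a furan ring, attached through the ring carbon that stands two bonds from the furan oxygen. No bond of the furan ring changes. The reacting carbons thus form an open chain of five, running C1, C3, C8, C5, C9.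

The product is a cation with a new five-membered carbon ring, closed by C1-C9. C1 and C9 are now ring methylene groups. C8 bears a neutral hydroxyl group and C5 the furan ring, and these two carbons share the ring's one double bond. C3 bears one hydrogen and the positive formal charge.

Electronic energies in the gas phase, barriers from the reactant at its lowest located minimum; both levels on geometries from B3LYP-D3(BJ)/def2-SVP. This step's barrier is 14.6 kcal/mol at B3LYP-D3(BJ)/def2-SVP and 13.7 kcal/mol at B3LYP-D3(BJ)/def2-TZVP: it moves by -0.9 kcal/mol. In its class, 73 steps computed alike, the same change comes to -0.4 kcal/mol in the median and to between -1.4 kcal/mol and +0.2 kcal/mol in eight of ten: this step lies inside that span. The class's median move, -0.4 kcal/mol, is small: what counts on a next step of this class computed alike is the allowance: the barrier at B3LYP-D3(BJ)/def2-SVP with the median added came within 1.0 kcal/mol of the barrier at B3LYP-D3(BJ)/def2-TZVP in eight of ten or more of these steps. On this step itself 14.6 kcal/mol with the median added gives 14.2 kcal/mol, 0.5 kcal/mol from the 13.7 kcal/mol at B3LYP-D3(BJ)/def2-TZVP: within that allowance; taken as it is, the barrier at B3LYP-D3(BJ)/def2-SVP misses that at B3LYP-D3(BJ)/def2-TZVP by 0.9 kcal/mol; this step is one of the 73 steps counted.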